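`C=[C:5]([CH:8]=[C:9](C)C)[N:4](C)N`

Notes to self on this ring closure, starting with the drawing. C5 carries a methylene group and is bonded to both N4 and C8. N4 carries a methyl group and an amino group. C8 bears one hydrogen and is double-bonded to C9, and C9 carries two methyl groups. The reaction as drawn: `C=[C:5]([CH:8]=[C:9](C)C)[N:4](C)N>>C=[C:5]1[CH-:8][C:9](C)(C)[N@@+:4]1(C)N`. The product holds a four-membered ring. N4 carries a positive formal charge there and C8 a negative one. N4-C9 is the new bond, and C9-C8 drops to a single bond.

Now what one would expect from these structures alone. The forecaster reasoned that the lone pair on N4 is shared with the dienyl system and must be pulled out of conjugation. The forecaster thought that the two methyl groups would make C9 the least attractive carbon of the diene to attack. It argued that closing a four-membered ring should force a badly bent line of attack. The forecaster concluded that this passage would be anything but easy. The forecaster expected the separated charges of the product to leave it high above the neutral reactant, and it inferred a late transition state. The forecaster reasoned that one new bond leaves nothing to follow, so the path should run in one stage.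

Now for the path itself, with the conventions first. Energies are given in electronic energy at B3LYP-D3(BJ)/def2-SVP in the gas phase, unless something else is named, and a barrier is counted from the minimum at the reactant end of the path. The charges are IAO charges and the bond orders are of Wiberg's kind, in the IAO basis.

The bond to watch on the climb is N4-C9. 26% into the stretch of the path in which the bonds change, the electronic energy at B3LYP-D3(BJ)/def2-SVP in the gas phase stands at 47.3 kcal/mol above the minimum at the reactant end of the path; N4-C9 is 2.25 Å long (bond order 0.13). Where does the transition state lie? The transition state lies at 72% of the stretch of the path in which the bonds change. The blind forecast that the transition state would be late holds: judged by how far the bond changes have come, the transition state is late. For N4-C9 itself, N4-C9 reaches half of its change at 60% of the stretch of the path in which the bonds change.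

How high is the saddle point? The calculation arrives at a barrier of 60.0 kcal/mol in electronic energy above the minimum at the reactant end of the path at B3LYP-D3(BJ)/def2-SVP in the gas phase. Right beside it stands a barrier of 58.9 kcal/mol in electronic energy above the minimum at the reactant end of the path at ωB97M-V/def2-TZVP//B3LYP-D3(BJ)/def2-SVP in the gas phase. On the height of the climb: the blind forecast of 45.0 kcal/mol for the barrier in electronic energy above the minimum at the reactant end of the path at B3LYP-D3(BJ)/def2-SVP in the gas phase lies 15.0 kcal/mol under the calculated value. And the course of the path: the blind forecast that the path would run in one stage holds: along the path the bonds change in one stage.

Next stop: N4 and C9 once more. 99% into the stretch of the path in which the bonds change, the electronic energy at B3LYP-D3(BJ)/def2-SVP in the gas phase stands at 56.8 kcal/mol above the minimum at the reactant end of the path; N4-C9 is 1.66 Å long (bond order 0.78). Between the two ends of the path, the calculation comes to a 55.1 kcal/mol reaction energy in electronic energy between the minima at the two ends of the path at B3LYP-D3(BJ)/def2-SVP in the gas phase.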